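`COC(OC)c1cccc[c:5]1[O:8][C:2](C)=[S:1]`

Student: Which bonds change in this step, and how far does its barrier differ from one level of theory to another?

Tutor: C5-S1 is the bond to be made and C5-O8 is the bond to be broken, in `COC(OC)c1cccc[c:5]1[O:8][C:2](C)=[S:1]>>COC(OC)c1cccc[c:5]1[S:1][C:2](C)=[O:8]`. As drawn, from left to right, this step is a 1,3 shift of an aryl group from oxygen to sulfur in O-aryl thiono compounds. Read the two sides atom by atom. On the left, C5 is a carbon of the benzene ring, and O8 links it to C2, which carries a methyl group and a double bond to S1. On the right, S1 links C5 to C2, and C2 carries the methyl group and a double bond to O8. So O8-C2 rises to a double bond and C2-S1 drops to a single bond. The ring carbon next to C5 bears a carbon with two methoxy groups, drawn alike on both sides.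

The saddle point and the minima on both sides were optimised at B3LYP-D3(BJ)/def2-SVP, and every other level here is a single point on those geometries. Two questions are open. How high does the saddle point stand above the reactant? And how far does that number differ once the single points come in?

Unless the sentence names something else, read every energy as electronic energy at B3LYP-D3(BJ)/def2-SVP in the gas phase and every barrier as measured from the reactant at its lowest located minimum. The calculation gives a barrier of 40.4 kcal/mol in electronic energy above the reactant at its lowest located minimum at B3LYP-D3(BJ)/def2-SVP in the gas phase. The whole step comes with a reaction energy that comes to -11.6 kcal/mol in electronic energy between the reactant and the product, each at its lowest located minimum at B3LYP-D3(BJ)/def2-SVP in the gas phase.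

What does another functional give on the same basis set? The saddle point now shows a barrier of 41.3 kcal/mol in electronic energy above the reactant at its lowest located minimum at PBE0-D3(BJ)/def2-SVP//B3LYP-D3(BJ)/def2-SVP in the gas phase. For the whole step there is a reaction energy that comes to -11.7 kcal/mol in electronic energy between the reactant and the product, each at its lowest located minimum at PBE0-D3(BJ)/def2-SVP//B3LYP-D3(BJ)/def2-SVP in the gas phase. From B3LYP-D3(BJ)/def2-SVP to PBE0-D3(BJ)/def2-SVP//B3LYP-D3(BJ)/def2-SVP the barrier, counted from the reactant at its lowest located minimum, moves by 0.9 kcal/mol: the two values count as about the same; both barriers are in electronic energy in the gas phase.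

And a third functional on that basis set? Here the saddle point carries a barrier of 44.9 kcal/mol in electronic energy above the reactant at its lowest located minimum at ωB97X-D/def2-SVP//B3LYP-D3(BJ)/def2-SVP in the gas phase. The whole step comes with a reaction energy that comes to -10.9 kcal/mol in electronic energy between the reactant and the product, each at its lowest located minimum at ωB97X-D/def2-SVP//B3LYP-D3(BJ)/def2-SVP in the gas phase. From B3LYP-D3(BJ)/def2-SVP to ωB97X-D/def2-SVP//B3LYP-D3(BJ)/def2-SVP the barrier, counted from the reactant at its lowest located minimum, rises by 4.5 kcal/mol; both barriers are in electronic energy in the gas phase.

One more question: what does that third functional give on another basis set? This single point yields a barrier of 42.7 kcal/mol in electronic energy above the reactant at its lowest located minimum at ωB97X-D/6-311+G(d,p)//B3LYP-D3(BJ)/def2-SVP in the gas phase. For the whole step it yields a reaction energy that comes to -13.1 kcal/mol in electronic energy between the reactant and the product, each at its lowest located minimum at ωB97X-D/6-311+G(d,p)//B3LYP-D3(BJ)/def2-SVP in the gas phase. From B3LYP-D3(BJ)/def2-SVP to ωB97X-D/6-311+G(d,p)//B3LYP-D3(BJ)/def2-SVP the barrier, counted from the reactant at its lowest located minimum, rises by 2.3 kcal/mol; both barriers are in electronic energy in the gas phase.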